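The case under discussion is `c1cc([C:3]2=[CH:2][C:8](=[O:9])[C:5](=[O:7])[O:6]2)ccc1C1CC1>>c1cc([C:3]([CH:2]=[C:8]=[O:9])=[O:6])ccc1C1CC1.[C-:5]#[O+:7]`.

The forecaster thought first of the five-membered ring. The forecaster pictured C5 leaving with O7 as carbon monoxide, and it reasoned that the remainder would unfold into a ketene. As drawn, from left to right, this step is a loss of carbon monoxide from a furan-2,3-dione to an alpha-oxoketene.

The drawing can be read atom by atom. The ring runs through O6, C3, C2, C8 and C5. An aryl ring with a para cyclopropyl group stands on C3, O9 sits on C8, and O7 sits on C5. Two bonds break as drawn, O6-C5 and C5-C8, and both of them end at C5. In the drawn product, O6-C3 rises to a double bond, C8-C2 rises to a double bond, C5-O7 rises to a triple bond, and C2-C3 drops to a single bond.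

The forecaster reasoned that breaking O6-C5 first would let the lone pair of O6 flow toward the aryl ring and would build the carbonyl at C3, but it was mistaken about the aryl ring, since that lone pair is conjugated toward C2 and the carbonyl at C8 instead. The forecaster reasoned that breaking C5-C8 first would put negative charge on C8 with only O9 to hold it. That route should be the less comfortable one. The forecaster concluded that the carbon-oxygen bond should be clearly longer than the carbon-carbon bond at the transition state. The forecaster reasoned that the barrier would reflect mostly the cost of beginning to stretch two bonds. The forecaster judged that the transition state would be central.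

The energetics come next, and unless something else is named, an energy here is an electronic energy at ωB97X-D/def2-TZVP on geometries from B3LYP-D3(BJ)/def2-SVP in the gas phase, and a barrier is counted from the minimum at the reactant end of the path. How high does the saddle point stand? With the saddle point and the minima on both sides kept as optimised at B3LYP-D3(BJ)/def2-SVP, the barrier in electronic energy above the minimum at the reactant end of the path in the gas phase comes to 28.9 kcal/mol at B3LYP-D3(BJ)/def2-SVP, 28.8 kcal/mol at M06-2X/6-311+G(d,p), 31.4 kcal/mol at M06-2X/6-31G(d), 28.5 kcal/mol at ωB97M-V/def2-TZVP and 30.5 kcal/mol at ωB97X-D/def2-TZVP. The blind forecast of 31.0 kcal/mol for the barrier in electronic energy above the minimum at the reactant end of the path at ωB97X-D/def2-TZVP//B3LYP-D3(BJ)/def2-SVP in the gas phase came out 0.5 kcal/mol too high, which counts as a hit. For the step as a whole, the calculation has a reaction energy of 15.8 kcal/mol in electronic energy between the minima at the two ends of the path at ωB97X-D/def2-TZVP//B3LYP-D3(BJ)/def2-SVP in the gas phase.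

The geometry of the saddle point is the next matter, taken one ring bond at a time. The optimised reactant has O6-C5 at 1.39 Å at the reactant end of the path, and the saddle point has O6-C5 at 2.07 Å at the transition state. The forecast of 1.98 Å for O6-C5 came out 0.09 Å too short, which counts as a hit.

The other ring bond to C5 starts from its own value. The reactant shows C5-C8 at 1.56 Å at the reactant end of the path, and the saddle point shows C5-C8 at 2.09 Å at the transition state. The forecast of 1.78 Å for C5-C8 came out 0.31 Å too short.

How far the bonds have come is a question of bond orders, and the bond orders are of Wiberg's kind, in the IAO basis and the charges are IAO charges, at B3LYP-D3(BJ)/def2-SVP. The saddle point carries a bond order of 0.25 for O6-C5 at the transition state and a bond order of 0.35 for C5-C8. As for the course of the step, along the path the bonds change in one stage, and along the path O6-C5 changes before C5-C8. The pair of breaking bonds shows a synchronicity of 0.89 at the transition state. Measured against the whole path, O6-C5 stands at 76% of its change in bond order at the transition state, and C5-C8 stands at 60% of its change in bond order. On average the two breaking bonds stand at 68% of their change in bond order. The blind forecast that the transition state would be central does not hold: the transition state is late.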